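Notes to self, reading the drawing: `CC[C:4](=[O:2])/[CH:5]=[C:9](/C)[O:1][C:3](=O)c1ccc(Cl)cc1>>CC/[C:4]([O:2][C:3](=O)c1ccc(Cl)cc1)=[CH:5]/[C:9](C)=[O:1]`. C4 carries an ethyl group and a doubly bonded O2, which makes it a plain ketone carbon. C9 carries a methyl group and O1. Between them stands C5, a vinylic carbon with one hydrogen, double-bonded to C9. O1 is an ester oxygen: its other neighbour is C3, the carbonyl carbon of a benzoyl group with a chlorine para on the ring. The reactant is a benzoate ester on the enol oxygen of an open-chain diketone, with the ketone at one end of the three-carbon unit C4, C5, C9 and the ester oxygen at the other. The atoms O2, C4, C5, C9 and O1 make a five-atom chain, with C3 hanging on its O1 end.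

In the reaction, C3 crosses from one end of that chain to the other: O2-C3 forms and O1-C3 breaks. Inside the chain the double bonds change places: C4-C5 rises to a double bond, C9-O1 rises to a double bond, O2-C4 drops to a single bond and C5-C9 drops to a single bond. The product is the isomer with the benzoyl group on O2, where C4 now bears the ester oxygen and C9 the ketone oxygen.

For this reaction's class there is a card (a summary in numbers, counted over reactions of one class), made from 36 reactions that we computed ourselves; as drawn, each is a 1,5-shift of an acyl group between the two oxygens of an enol ester of a 1,3-dicarbonyl compound; they all start from an enol ester formed at the acetyl group of a 1,3-diketone or the formyl group of a 3-oxoaldehyde with an aryl or hetaryl group on the ketone carbon, on the shifting acyl carbon or on the middle carbon; they have 17 to 21 non-hydrogen atoms in all. The setting: electronic energy, ωB97M-V/def2-TZVP//B3LYP-D3(BJ)/def2-SVP, the gas phase; a barrier is measured from the minimum at the reactant end of the path. The card's barriers have a median of 15.4 kcal/mol; eight of ten lie between 12.2 kcal/mol and 17.8 kcal/mol. Estimating each member by the median of all the others gives a mean absolute error of 1.8 kcal/mol, and 58% of the members come out within two kcal/mol. For this reaction, left out of the count, the card says 15.3 kcal/mol. This reaction's calculated barrier is 16.2 kcal/mol. Held against the range that eight in ten of the card's barriers fill, this barrier lies inside it. The estimate came out 0.9 kcal/mol too low, a miss smaller than the card's mean error of 1.8 kcal/mol. At the saddle point, O2-C3 measures 1.68 Å to 1.78 Å in eight of ten of the card's reactions, 1.75 Å by the card's estimate and 1.72 Å in the calculation; O1-C3 measures 1.68 Å to 1.78 Å in eight of ten of the card's reactions, 1.76 Å by the card's estimate and 1.71 Å in the calculation.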